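`C[CH2:4][N+:8](C)(C)/C=[C-:9]/N`

As drawn, N8 bears two methyl groups, the ethyl group whose methylene carbon is C4, and a vinyl carbon, while C9 bears an amino group and a double bond to that same vinyl carbon: `C[CH2:4][N+:8](C)(C)/C=[C-:9]/N>>C[CH2:4]/[C:9](N)=C\[N:8](C)C`. In this step a carbon-carbon bond forms and a carbon-nitrogen bond breaks; the steps of its class, steps that start from one molecule, taken from a public data set and computed anew, all share this pattern of bonds between the same elements. Membership goes by the changing bonds and by which of them share an atom, not by what else the molecule bears; the largest member has 10 non-hydrogen atoms.

The reactant is a single molecule with two formal charges: plus on the four-coordinate N8, minus on the two-coordinate C9. N8 and C9 are separated by the vinyl carbon, which carries one hydrogen and is joined to N8 by a single bond and to C9 by a double bond. C9 carries no hydrogen. C4 carries two hydrogens and the methyl group of the ethyl chain, and its remaining bond runs to N8. The amino group and N8 stand trans across the double bond in the drawing of the reactant. Two bonds change in the step: C4-N8 breaks and C4-C9 forms. The product is a neutral molecule whose new bond is C4-C9: C9 now bears the ethyl group, on the same side of the double bond as N8, and N8 is now a three-coordinate amine nitrogen of a dimethylamino group.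

The two barriers are taken from the minimum at the reactant end of the path; one level serves throughout, B3LYP-D3(BJ)/def2-SVP, for geometries and harmonic frequencies too; free energies are for an ideal gas at 1 atm, 298.15 K; in this class one molecule passes through the saddle point. From electronic to Gibbs free energy a barrier adds three changes: zero-point energy, thermal enthalpy, and entropy times minus the temperature. -3.0 kcal/mol: that is the correction of this step, whose barrier is 33.6 kcal/mol in electronic energy and 30.6 kcal/mol in free energy. The entropy term alone comes to -0.3 kcal/mol: a single molecule keeps its translation and nearly all its rotation on the way to the saddle point. Four in five of 135 counted steps of the class show a correction from -3.1 kcal/mol to -0.2 kcal/mol, median -1.6 kcal/mol; this step's correction lies inside that range. On a further step of the class take 1.6 kcal/mol off the electronic barrier and keep a margin of 1.5 kcal/mol: that held in at least four of five counted steps. Checked on this step itself: 32.0 kcal/mol from the rule, 30.6 kcal/mol from the calculation, a distance of 1.4 kcal/mol, inside the margin. B3LYP-D3(BJ)/def2-SVP puts this step's electronic barrier too low: on the same geometries ωB97M-V/def2-TZVP gives 41.6 kcal/mol.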